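The 4-nitrophenyl member: `C/[N+:7]([CH2-:8])=[CH:2]/c1ccc([N+](=O)[O-])cc1.FC(F)(F)[C:1]#[CH:5]>>C[N:7]1[CH2:8][CH:5]=[C:1](C(F)(F)F)[C@@H:2]1c1ccc([N+](=O)[O-])cc1`

The acetyl member: `C/[N+:7]([CH2-:8])=[CH:2]/[C:6](C)=O.FC(F)(F)[C:1]#[CH:5]>>C[N:7]1[CH2:8][CH:5]=[C:1](C(F)(F)F)[C@@H:2]1[C:6](C)=O`

The two reactions shown share their class: either one, taken from left to right as drawn, is a 1,3-dipolar cycloaddition of an azomethine ylide to an alkyne.

Both reactions share one alkyne, with the triple bond C1-C5, the trifluoromethyl group on C1 and a hydrogen on C5. Both also share the frame of the azomethine ylide: N7 bears a methyl group and a positive formal charge, a double bond joins N7 to C2, and the methylene end C8, bound to N7, bears a negative formal charge. In each member the left-hand side holds these two separate molecules, and the right-hand side holds one molecule with a five-membered ring of N7, C8, C5, C1 and C2. The right-hand side has two bonds that the left-hand side has not: C2-C1 forms, and C8-C5 forms. C1-C5 is a double bond on the right-hand side, and the carbon-nitrogen double bond at C2 is a single bond there. The formal charges on N7 and C8 are gone, and no two atoms bonded on the left-hand side are parted on the right-hand side.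

One group is changed, and it stands on C2 on both sides, directly on an atom whose bonds change. The 4-nitrophenyl member has there a benzene ring, bound through one ring carbon, with the nitro group on the ring carbon opposite. The acetyl member has there an acetyl group, bound through its carbonyl carbon C6.

Reactants and products keep the structures optimised at B3LYP-D3(BJ)/def2-SVP, where their harmonic frequencies are computed as well; a reaction energy is, for both members, the difference between the separate, relaxed molecules of the two sides, left-hand side subtracted from right-hand side; neither the level nor the medium changes: each number is a reaction energy at B3LYP-D3(BJ)/def2-SVP in the gas phase; lower means further towards the negative; at 1.0 kcal/mol or less apart, two reaction energies are too close to call; each free energy is that of ideal gases at 1 atm and 298.15 K; where two molecules become one, the free motion of two is traded for vibration in one, and the entropy so lost puts the reaction energy in free energy above the electronic one. In electronic energy the 4-nitrophenyl member shows a reaction energy of -86.4 kcal/mol, the acetyl member one of -76.3 kcal/mol; the two differ by 10.1 kcal/mol, with the 4-nitrophenyl member the lower. For the reaction energy in free energy the calculation returns -69.1 kcal/mol for the 4-nitrophenyl member and -59.9 kcal/mol for the acetyl member, so that the 4-nitrophenyl member lies 9.2 kcal/mol lower. The acetyl member's reaction energy less the 4-nitrophenyl member's equals the energy of an exchange on paper, in which the acetyl member's reaction runs forwards and the 4-nitrophenyl member's backwards. The shifts from electronic energy to free energy are +17.3 kcal/mol (the 4-nitrophenyl member) and +16.4 kcal/mol (the acetyl member); the difference between the two changes by 0.9 kcal/mol, from +10.1 kcal/mol to +9.2 kcal/mol. Within the class (545 counted pairs from 374 reactions), the median shift of a reaction energy is 17.7 kcal/mol in size, the median change of a difference 0.7 kcal/mol; eight in ten differences change by 1.6 kcal/mol or less; for the 468 pairs that can be ranked in electronic energy, the ranking in free energy is the same in 429, reversed in none and too close to call in 39; this pair is part of that count. Looking ahead to the next pair of this class, estimate the difference in free energy by the one in electronic energy; eight times out of ten the two lie within 1.6 kcal/mol; of the 468 ranked pairs the ranking survives in 429; the 0.7 kcal/mol of a difference compares with 17.7 kcal/mol for a reaction energy on its own: at least double; agreement between the two settings is counted; the accuracy of the harmonic treatment is a separate matter. The rule, applied to this pair, misses by 0.9 kcal/mol, within the 1.6 kcal/mol allowed; the 4-nitrophenyl member stays the lower member, in electronic energy and in free energy.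

How often such an estimate holds was counted on some computed cases of the class; for further cases it may hold less often.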